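`[CH3:4][OH:5].FC(F)(F)[C:1](c1ccccn1)=[O:3]>>[CH2:4]=[O:5].FC(F)(F)[C@H:1](c1ccccn1)[OH:3]`

`[CH3:4][OH:5].FC(F)(F)[C:1](c1ccccc1Cl)=[O:3]>>[CH2:4]=[O:5].FC(F)(F)[C@H:1](c1ccccc1Cl)[OH:3]`

One class holds both reactions shown: taken from left to right as drawn, either one is an uncatalysed transfer of two hydrogens from an alcohol to a carbonyl group.

The one change between the two structures is the ring on C1: the 2-pyridyl member has a pyridine ring there, bonded to C1 through the ring carbon next to the ring nitrogen, and the 2-chlorophenyl member has a benzene ring, bonded to C1 through a ring carbon whose neighbour in the ring bears chlorine. On the left-hand side of each reaction stand methanol and a trifluoromethyl ketone, with C1 as the carbonyl carbon and O3 as its oxygen. On the right-hand side stand formaldehyde and a secondary alcohol with the ring and the trifluoromethyl group on C1. The bond changes are the same in both reactions. Two bonds are new on the right-hand side, H4-C1 and H5-O3, and two are lost from methanol, H4-C4 and O5-H5. C4-O5 rises to a double bond, and C1-O3 drops to a single bond. The changed ring stands directly on C1 on both sides, an atom whose bonds change: on the carbonyl carbon on the left, and on the carbon bearing H4 and O3 on the right. The ring nitrogen of the 2-pyridyl member is two bonds from C1, and the chlorine of the 2-chlorophenyl member is three bonds from C1.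

Reactants and products keep their gas-phase structures, and the solvent model is applied to these in a single-point calculation; neither the kind of energy nor the level changes: each number is an electronic reaction energy at B3LYP-D3(BJ)/def2-SVP; a reaction energy is, for both members, the difference between the separate, relaxed molecules of the two sides, left-hand side subtracted from right-hand side; lower means more negative or less positive, and a lower member is named only where the two differ by more than 1.0 kcal/mol.

In the gas phase, -3.0 kcal/mol is computed as the reaction energy of the 2-pyridyl member, -3.6 kcal/mol as that of the 2-chlorophenyl member; neither is named as the lower, since 0.6 kcal/mol is too close to call.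

In a conductor-like polarizable continuum model of toluene the 2-pyridyl member shows a reaction energy of -2.5 kcal/mol, the 2-chlorophenyl member one of -3.7 kcal/mol: the 2-chlorophenyl member is lower in reaction energy by 1.2 kcal/mol.

The 2-chlorophenyl member's reaction energy less the 2-pyridyl member's equals the energy of an exchange on paper, in which the 2-chlorophenyl member's reaction runs forwards and the 2-pyridyl member's backwards.

The step from the gas phase to the conductor-like model of toluene changes the reaction energy of the 2-pyridyl member by +0.5 kcal/mol and that of the 2-chlorophenyl member by -0.1 kcal/mol; the difference was -0.6 kcal/mol and becomes -1.2 kcal/mol: a change of 0.6 kcal/mol.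

For 242 counted pairs from 215 reactions of the class, 0.3 kcal/mol is the median size of a difference's change, 0.5 kcal/mol that of a reaction energy's shift; in eight pairs out of ten the change is 0.6 kcal/mol or less; 153 pairs can be ranked in the gas phase, and in the conductor-like model of toluene the ranking is unchanged in 146, reversed in none and lost, as too close, in 7; this pair is one of the pairs counted for the class.

For one more pair from the class, take the difference in the conductor-like model of toluene to be its value in the gas phase: within 0.6 kcal/mol of that value eight times out of ten; the ranking is kept in 146 of 153 ranked pairs; single reaction energies are shifted more, but less than twice as much: 0.5 kcal/mol against 0.3 kcal/mol in the median; whether the continuum model is right in itself, these counts do not say.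

This pair: a change of 0.6 kcal/mol in the difference, within the 0.6 kcal/mol that covers eight pairs in ten; no ranking can be given in the gas phase; in the conductor-like model of toluene the 2-chlorophenyl member is the lower.

How often such an estimate holds was counted on some computed cases of the class; for further cases it may hold less often.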